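`CC(C)(C)[C:6]1=[C:3](c2ccco2)[C:8](=[O:2])[C:10](=[O:5])[O:1]1`

You have two molecules and a single difference between them: the group on C3. In `CC(C)(C)[C:6]1=[C:3](c2ccco2)[C:8](=[O:2])[C:10](=[O:5])[O:1]1` C3 carries a 2-furyl group, in `CC(=O)OC1=C(C(C)(C)C)OC(=O)C1=O` an acetoxy group, and the rest of the two structures is the same. Both are five-membered rings, and both lose the same small molecule. You can read the change off the labelled reaction of the 2-furyl member: `CC(C)(C)[C:6]1=[C:3](c2ccco2)[C:8](=[O:2])[C:10](=[O:5])[O:1]1>>CC(C)(C)[C:6]([C:3](c1ccco1)=[C:8]=[O:2])=[O:1].[C-:10]#[O+:5]`. Two bonds break, O1-C10 and C10-C8, and C10 leaves with O5 as `[C-]#[O+]`. What remains opens to a chain: O1-C6 rises to a double bond, C8-C3 rises to a double bond and C3-C6 drops to a single bond, giving `CC(C)(C)C(=O)C(=C=O)c1ccco1` here and `CC(=O)OC(=C=O)C(=O)C(C)(C)C` for the acetoxy member.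

Where does your group stand, then? On C3, which keeps both its ring neighbours and is bonded to C8, one end of the breaking bond C10-C8. What does the swap do to the barrier? How far has C10-C8, next door to the group, gone at the transition state of each member? And O1-C10?

For the energies you need one convention: barriers are counted from the reactant at its lowest located minimum; unless something else is named they are given in electronic energy, in the gas phase, at ωB97M-V/def2-TZVP//B3LYP-D3(BJ)/def2-SVP. Now the barrier. In the calculation, going from the 2-furyl member to the acetoxy member raises the barrier in electronic energy above the reactant at its lowest located minimum at ωB97M-V/def2-TZVP//B3LYP-D3(BJ)/def2-SVP in the gas phase by 1.9 kcal/mol, from 31.5 kcal/mol to 33.4 kcal/mol.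

Look next at the two transition states, and for those you need a second convention: the charges are IAO charges and the bond orders are of Wiberg's kind, in the IAO basis, at B3LYP-D3(BJ)/def2-SVP. Take C10-C8, the bond beside the group: the share of its change in bond order that C10-C8 has made at the transition state of the acetoxy member, 72%, is larger than that at the transition state of the 2-furyl member, 66%. Then O1-C10: O1-C10 has made 79% of its change in bond order at the transition state of the 2-furyl member, and O1-C10 has made 84% of its change in bond order at the transition state of the acetoxy member. Where do the two saddle points stand on the path as a whole? The transition state is late in both members. And the charges on the atoms that change partners? The two members are about the same in the charge on O1, the charge on C10 and the charge on C8, all at the transition state.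

Where does the step end, once the two products have separated? The reaction energy in electronic energy between the separate, relaxed molecules of the two sides at ωB97M-V/def2-TZVP//B3LYP-D3(BJ)/def2-SVP in the gas phase for the 2-furyl member, 16.0 kcal/mol, is lower than that for the acetoxy member, 19.3 kcal/mol. And the same two barriers at the level that supplied the geometries? The barrier in electronic energy above the reactant at its lowest located minimum at B3LYP-D3(BJ)/def2-SVP in the gas phase for the 2-furyl member, 34.8 kcal/mol, and that for the acetoxy member, 34.0 kcal/mol, are about the same.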